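`[RhH2+:3]<-1<-2(<-[CH:7](c3[n:1]cc(cc3)C#Cc3nc(C)sc3)=[CH2:5]2)(<-[P:4](C)(C)c2c(cccc2)[P:2]1(C)C)<-[OH:8]C`

On both sides of the step Rh3 keeps its unnamed hydride, the chelate held through P2 and P4, and the methanol attached through its oxygen. The organic arm also stays whole: a pyridine ring on C7, a triple bond on the far side of that ring, and a thiazole ring bearing a methyl group. C7 stays attached to Rh3 throughout.

The step reads: `[RhH2+:3]<-1<-2(<-[CH:7](c3[n:1]cc(cc3)C#Cc3nc(C)sc3)=[CH2:5]2)(<-[P:4](C)(C)c2c(cccc2)[P:2]1(C)C)<-[OH:8]C>>[RhH+:3]<-1(<-[OH:8]C)([C@@H:7]([CH3:5])c2ccc(c[n:1]2)C#Cc2nc(C)sc2)<-[P:2](C)(C)c2c(cccc2)[P:4]1(C)C`. The step is a hydride shift from a cationic rhodium dihydride to the end carbon of a bound alkene. Arrows mark ligand atoms that lend electrons to the metal, and neighbouring carbons with arrows are held side-on as one unit. The source of both energies and geometries is a neural network potential, OrbMol v2.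

The ligands of Rh3 at the start include bis(dimethylphosphino)benzene and methanol. Beside them sit H3, the other hydride and the alkene C7-C5, held side-on. The system carries one positive charge overall, with no counterion. C5-H3 forms, and Rh3-H3 and Rh3-C5 pass into an agostic contact. H3 travels from the metal to C5, which ends as a methyl carbon, and C7 ends as a carbon held by Rh3 alone, with the pyridine ring still on it.

The drawing leaves several matters open. Must the alkene turn before H3 can move? At the start the alkene is already lined up with the bond from Rh3 to H3. Does H3 part from the metal entirely? The drawing leaves it out, but at the end H3 and C5 are still held by Rh3, an agostic contact. Does the pyridine nitrogen N1 keep hold of H8 from the methanol? At the saddle point H8···N1 comes to 1.7 Å; it is 1.7 Å in the reactant form and 1.6 Å in the product form.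

How does the core change along the path? The bonds of the moving atoms come first. Rh3-H3 moves from 1.58 Å in the reactant form to 1.64 Å at the saddle point and to 1.89 Å in the product form. Rh3-C5 is 2.24 Å in the reactant form, 2.23 Å at the saddle point and 2.34 Å in the product form. The saddle-point length of C5-H3 is left out, as the method fixes it less well. In the product form C5-H3 reads 1.18 Å. The alkene and the angle at the metal tell the motion of the carbon pair. C7-C5 moves from 1.38 Å through 1.43 Å at the saddle to 1.50 Å. The angle C7-Rh3-H3 goes from about 105° through about 80° in the transition structure to 69°. At the transition state Rh3-C7 is 2.16 Å, in the product form 2.08 Å. The chelate follows on both of its arms. In the reactant form Rh3-P4 is 2.35 Å, at the transition state 2.30 Å, in the product form 2.21 Å. At the transition state Rh3-P2 is 2.29 Å; it is 2.25 Å in the reactant form and 2.33 Å in the product form.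

What does the passage cost? OrbMol v2 aims to copy ωB97M-V/def2-TZVPD, and a small network trained at this level on like steps corrected its electronic energies. Electronic energies hold no zero-point energy, and a hydrogen moves in this step. Values are gas-phase electronic energy, counted from the starting form. The step passes over a 4.1 kcal/mol barrier. A single initial conformer underlies the barrier. The second minimum sits 1.9 kcal/mol below the first, and the second minimum then faces a barrier of 6.0 kcal/mol for the way back. Forms with the ligands rearranged were not computed. The earlier and later steps of the cycle were not computed.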